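Question: which bonds change in the step `C/[C:6](C(=O)O)=[C:4](/[OH:3])[CH:7]=O>>[H]/[O+:3]=[C-:4]\[C:6](C)(C(=O)O)[CH:7]=O`, and what barrier does the calculation assign to it?

What changes in this step is this: a carbon-carbon bond forms, a carbon-carbon bond breaks, a carbon-oxygen single bond becomes a double bond and a carbon-carbon double bond becomes a single bond; the class of this step holds steps that start from one molecule, taken from a public data set and computed anew, that share one pattern of such changes with it. Membership goes by the changing bonds and by which of them share an atom, not by what else the molecule bears; the largest member has 10 non-hydrogen atoms.

C6 and C4 are the two ends of the carbon-carbon double bond of the reactant. C6 bears a methyl group and a carboxylic acid group. C4 bears the hydroxyl oxygen O3 and the formyl carbon C7, and it has no hydrogen of its own. C7 carries one hydrogen and a doubly bonded oxygen, and O3 carries one hydrogen. The molecule is an open chain with no ring in the drawing, and no atom in it has a formal charge. In this step the formyl group changes carbons, from C4 to C6: C4-C7 breaks and C6-C7 forms. C4-O3 rises to a double bond, and C4-C6 drops to a single bond. At the saddle point C4, C6 and C7 form a three-membered ring, and O3 lies outside it. In the product C6 bears four carbons: the methyl carbon, the carboxyl carbon, the formyl carbon C7 and C4. C4 has two neighbours, C6 and O3, and carries a formal negative charge. O3, doubly bonded to C4 and bearing its hydrogen, carries a formal positive charge.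

Measured from the minimum at the reactant end of the path, the two barriers share one level, B3LYP-D3(BJ)/def2-SVP, which also gave geometries and harmonic frequencies; the gas counts as ideal, 1 atm, 298.15 K; in this class one molecule passes through the saddle point. The Gibbs free energy of activation is the electronic barrier plus the changes in zero-point energy and thermal enthalpy, plus the entropy term, which is minus the temperature times the change in entropy. -1.4 kcal/mol: that is the correction of this step, whose barrier is 66.0 kcal/mol in electronic energy and 64.6 kcal/mol in free energy. In the 65 steps counted for this class the median correction is -1.3 kcal/mol, four in five from -2.2 kcal/mol to -0.6 kcal/mol; this step's correction lies inside that range. With only the electronic barrier of a further step in hand: take off 1.3 kcal/mol, keep 0.9 kcal/mol as margin; at least four of five counted steps lay inside. 66.0 kcal/mol less 1.3 kcal/mol leaves 64.7 kcal/mol; computed: 64.6 kcal/mol; the gap, 0.1 kcal/mol, lies inside the margin.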